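A: Every bond stays in place across this step, and start and end share one drawing: `C1(c2c(C)[n:2][n:8]([c:4]2[CH2:9]C(C1)(C)C)-[c:6]1[cH:1]c(cc[c:7]1[Cl:3])Cl)=O`.

B: No bond forms or breaks: this is a biaryl-type turn through the plane.

A: Then read the parts. A five-membered ring holds the bonded nitrogens N8 and N2 and carries a methyl group on the carbon beside N2. Its edge at C4 is shared with a six-membered ring that contains a ketone and a carbon bearing two methyl groups. In that ring, the methylene carbon bonded to C4 holds H9. N8-C6 leads to a benzene ring with Cl3 on C7 and a second chlorine on the carbon beyond C1.

B: Where do the numbers for this turn come from?

A: Both energies and geometries stem from OrbMol v2 (a neural network potential).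

B: What flanks the axis?

A: Of the four atoms beside the axis, N2 is bare, C4 belongs to a fused ring, C1 bears a hydrogen and C7 bears a chlorine.

B: Which atoms meet on the way through?

A: Going through the plane brings C4 past C1 and N2 past C7.

B: How far does the turn go?

A: The twist about N8-C6 reads 7° at the top of the barrier, against about 70° in the starting form and about 60° in the final form. The torsion angle C4-N8-C6-C7 measures 171° at the top of the barrier.

B: Does the angle at N8 open, and does the axis itself stretch?

A: The angle C4-N8-C6 runs from 128° through 131° at the top of the barrier to 128°. N8-C6 stays at 1.42 Å throughout.

B: How tight are the two edges?

A: On the edge where C4 faces C1, the closest contact at the top of the barrier is H9···H1 at 1.81 Å. Where N2 passes C7, the nearest approach is N2···Cl3 at 2.82 Å.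

B: What stands behind these figures?

A: The potential imitates ωB97M-V with def2-TZVPD.

B: And the energies?

A: Values are gas-phase electronic energy, measured from the starting form.

B: What does the turn cost?

A: The way over passes through a saddle point 12.0 kcal/mol above the start. One initial conformer stands behind the barrier.

B: How do the two ends compare?

A: End minus start comes to 0.1 kcal/mol, and the two count as level.

B: Which way through stays open?

A: The passage with C4 facing C7 was not computed.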